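`Br[C:2]#[N+:1][O-:6].O=C1CCC[C:9](Cl)=[CH:3]1>>O=C1CCC[C@@:9]2(Cl)[C:2](Br)=[N:1][O:6][C@@H:3]12`

`[CH:2]#[N+:1][O-:6].O=C1CCC[C:9](Cl)=[CH:3]1>>O=C1CCC[C@:9]2(Cl)[CH:2]=[N:1][O:6][C@H:3]12`

Read from left to right, both reactions drawn here are of one class: each is a 1,3-dipolar cycloaddition of a nitrile oxide to an alkene.

Single change between the two drawings: the bromo member has a bromine atom on C2 of the nitrile oxide, and the hydrogen member has a hydrogen atom there. The partner is the same molecule in both, a cyclohexenone: a ring of six carbons with a ketone and a ring double bond C9-C3. C9 carries chlorine; C3 carries a hydrogen and stands next to the carbonyl carbon. In the nitrile oxide, C2 is triple-bonded to N1 and N1 is bonded to O6, with a formal plus on N1 and a formal minus on O6.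

Bond story, the same for both members: C2-C9 forms and O6-C3 forms, in the same step. No bond breaks outright as drawn. C9-C3 drops to a single bond, and C2-N1 goes from triple to double. The varied group stands directly on C2, one end of the new bond C2-C9.

Products: C2, N1, O6, C3 and C9 make up a five-membered ring, fused to the carbon ring along C9-C3. Chlorine stays on C9, and C2 keeps its bromine or hydrogen beside the C2-N1 double bond.

All barriers here are electronic energies in the gas phase; both levels are asked on one set of geometries, optimised at B3LYP-D3(BJ)/def2-SVP; no lower barrier is named where the two lie within 1.0 kcal/mol; the zero of both barriers is the separated molecules.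

At B3LYP-D3(BJ)/def2-SVP the calculation gives 11.4 kcal/mol for the bromo member and 14.1 kcal/mol for the hydrogen member: the bromo member has the lower one, by 2.7 kcal/mol.

At ωB97M-V/def2-TZVP the barrier is 16.6 kcal/mol for the bromo member and 19.2 kcal/mol for the hydrogen member, a gap of 2.6 kcal/mol with the bromo member as the lower.

With the change of level the bromo member's barrier moves by +5.2 kcal/mol and the hydrogen member's by +5.1 kcal/mol; with its sign, as the hydrogen member's barrier less the bromo member's, the gap reads +2.7 kcal/mol and then +2.6 kcal/mol: a move of 0.1 kcal/mol.

Among 781 counted pairs that 884 reactions of the class form, a barrier's move has a median size of 4.8 kcal/mol, a gap's move one of 0.3 kcal/mol, and eight of ten gaps move by no more than 0.6 kcal/mol; among the 445 pairs with a called gap at B3LYP-D3(BJ)/def2-SVP the order is the same at ωB97M-V/def2-TZVP for 409, the other way round for none and too close to call for 36; this pair is among those counted.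

As for a further pair of this class, the gap at ωB97M-V/def2-TZVP is estimated as the gap at B3LYP-D3(BJ)/def2-SVP, plus or minus 0.6 kcal/mol in eight cases of ten; a barrier by itself moves by 4.8 kcal/mol in the median, at least twice as far as a gap (0.3 kcal/mol); how true either level is lies outside these numbers.

This pair's own move of the gap, 0.1 kcal/mol, lies within the 0.6 kcal/mol of eight in ten; the pair's order holds: the bromo member has the lower barrier at B3LYP-D3(BJ)/def2-SVP and at ωB97M-V/def2-TZVP.

How often such an estimate holds was counted on some computed cases of the class; for further cases it may hold less often.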